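The forecaster could see the two reactants, `[H]/[N:7]=[N:5]/C` and `C[C:2](C)([NH2:9])[NH2:4]`, the two products, `C[C:2](C)=[NH:4]` and `C[N:5]([NH2:7])[NH2:9]`, and the bonds that change between them. It saw no length, no bond order and no energy of the calculation. As drawn, the diamine carries the amino nitrogen N9 and the nitrogen N4 on one carbon, C2, which also bears two methyl groups. Between reactants and products two bonds form, N7-H4 and N5-N9. Two bonds break, H4-N4 and N9-C2. In the imine product C2-N4 rises to a double bond, and in the triazane product N5-N7 drops to a single bond. The reacting atoms C2, N9, N5, N7, H4 and N4 form a ring of six atoms at the transition state.

The forecaster reasoned that N9 must attack N5 with its lone pair while it departs from C2. It reasoned that making a bond between two nitrogen atoms that both bear lone pairs is repulsive, so the barrier should be high. The forecaster thought that the two methyl groups on C2 and the lone pair on N4 would stabilise iminium-like character at C2. N9-C2 was therefore expected to be strongly stretched at the transition state. H4 was expected to sit mostly on N4 there, with its bond to N4 only a little stretched. The forecaster judged that a largely broken heavy-atom bond in an energy-consuming step should mean a late transition state.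

Bond orders (Wiberg, IAO basis) and IAO charges are ours, at B3LYP-D3(BJ)/def2-SVP on the geometries of the RGD1 data set. The saddle point and the energies are that set's own: electronic energies at B3LYP-D3/TZVP in the gas phase, each side as the set optimised it, each molecule on its own. The set assigned the saddle point to this reaction with a trained classifier, and it reports no path followed from it at a DFT level.

The geometry of the six-membered ring comes before the energies. On the hydrogen side the saddle point has N7-H4 at 1.20 Å at the transition state and H4-N4 at 1.39 Å. The forecast of 1.08 Å for H4-N4 came out 0.31 Å too short. On the heavy-atom side the optimised structure shows N5-N9 at 1.98 Å and N9-C2 at 1.94 Å. For the breaking bond to carbon, the forecast of 2.20 Å for N9-C2 came out 0.26 Å too long.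

The bond orders describe the same picture bond by bond. For the two forming bonds, the bond order of N7-H4 at the transition state, 0.54, and that of N5-N9, 0.50, are about the same. For the two breaking bonds, the bond order of N9-C2 at the transition state, 0.48, is larger than that of H4-N4, 0.37. The two bonds that only change their order appear with a bond order of 1.42 for C2-N4 at the transition state and a bond order of 1.43 for N5-N7. Expressed as shares of each bond's change, N7-H4 stands at 59% of its change in bond order, and H4-N4 stands at 60% of its change in bond order. On the heavy-atom side, N5-N9 stands at 50% of its change in bond order, and N9-C2 stands at 51% of its change in bond order. Over the whole set, the four forming and breaking bonds have made 55% of their change in bond order on average, and the analysis assigns a synchronicity of 0.95 at the transition state. As to the position of the saddle point, the blind forecast that the transition state would be late does not hold: this is a central transition state.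

The energies remain. The calculation finds a 12.8 kcal/mol reaction energy for the step. The way back has a reverse barrier of 37.2 kcal/mol above the separate products. In the forward direction the saddle point stands at a barrier above the separate reactants that comes to 50.0 kcal/mol. The blind forecast of 55.0 kcal/mol for the barrier came out 5.0 kcal/mol too high. A second calculation, at the more reliable ωB97M-V/def2-TZVP//B3LYP-D3(BJ)/def2-SVP and with each molecule at its lowest located minimum, gives this step a forward barrier of 63.0 kcal/mol and a reaction energy of +18.9 kcal/mol.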